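`FC(F)(F)[C:3]1=[C:2](c2ncco2)[CH2:5][C:1](=[O:7])[CH2:4]1>>[O+:7]#[C-:1].FC(F)(F)[C:3]([C:2](c1ncco1)=[CH2:5])=[CH2:4]`

`Fc1cc(F)cc([C:2]2=[C:3](C(F)(F)F)[CH2:4][C:1](=[O:7])[CH2:5]2)c1>>[O+:7]#[C-:1].Fc1cc(F)cc([C:2](=[CH2:5])[C:3](C(F)(F)F)=[CH2:4])c1`

As drawn, from left to right, either reaction is a cheletropic loss of carbon monoxide from a cyclic ketone to a diene.

The oxazol-2-yl member and the 3,5-difluorophenyl member share one skeleton: each reactant is a cyclic ketone with a five-membered all-carbon ring that holds one carbon-carbon double bond. In both, C1 is the carbonyl carbon, bonded to O7 and to the methylene carbons C4 and C5. C4 is joined to C3 and C5 to C2, and C2-C3 is the ring double bond. C3 carries a trifluoromethyl group in both members. Two bonds break, C1-C5 and C1-C4, and no bond forms between atoms that were unbonded. C1 and O7 end up as carbon monoxide, in which C1-O7 is drawn as a triple bond. C2-C3 drops to a single bond, while C5-C2 and C3-C4 each rise to a double bond. The one group that is changed sits on C2: a five-membered ring with one oxygen and one nitrogen in the oxazol-2-yl member, a benzene ring with two fluorine atoms in the 3,5-difluorophenyl member. C2 breaks no bond of its own; both of its ring bonds change order, and it stands next to C5, one of the two carbons that lose a bond to C1. Besides carbon monoxide, each member gives an open-chain diene with methylene ends at C4 and C5, which keeps the trifluoromethyl group on C3 and the changed group on C2.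

One set of geometries, from B3LYP-D3(BJ)/def2-SVP, serves both levels; all barriers here are electronic energies in the gas phase; at 1.0 kcal/mol or less a gap counts as too close to call; the zero of both barriers is the reactant at its lowest located minimum. At B3LYP/def2-SVP the barrier is 57.4 kcal/mol for the oxazol-2-yl member and 56.6 kcal/mol for the 3,5-difluorophenyl member: 0.8 kcal/mol apart, and so too close to call. At B3LYP-D3(BJ)/def2-SVP the calculation gives 56.0 kcal/mol for the oxazol-2-yl member and 54.9 kcal/mol for the 3,5-difluorophenyl member: the 3,5-difluorophenyl member has the lower barrier, by 1.1 kcal/mol. The change from B3LYP/def2-SVP to B3LYP-D3(BJ)/def2-SVP moves the oxazol-2-yl member's barrier by -1.4 kcal/mol and the 3,5-difluorophenyl member's by -1.7 kcal/mol; with its sign, as the 3,5-difluorophenyl member's barrier less the oxazol-2-yl member's, the gap reads -0.8 kcal/mol and then -1.1 kcal/mol: a move of 0.3 kcal/mol. With 320 pairs of 264 reactions of this class counted, the same change of level moves a barrier by 1.0 kcal/mol in the median and a pair's gap by 0.3 kcal/mol, sizes without sign; eight of ten gaps move by 0.6 kcal/mol or less; of the 129 pairs with a called gap at B3LYP/def2-SVP the order is the same at B3LYP-D3(BJ)/def2-SVP for 110, the other way round for none and too close to call for 19; this pair is among those counted. If a further pair of this class is in question, carry the gap over from B3LYP/def2-SVP to B3LYP-D3(BJ)/def2-SVP unchanged and allow 0.6 kcal/mol, which covers eight cases of ten; against a gap's 0.3 kcal/mol, a barrier's own median move is 1.0 kcal/mol: twice as much or more; what is counted is what the change of level does to a pair's gap, not the error of either level. The gap of this pair moves by 0.3 kcal/mol, which lies within the 0.6 kcal/mol that covers eight cases of ten; and an order that cannot be called at B3LYP/def2-SVP is called at B3LYP-D3(BJ)/def2-SVP: the lower barrier is the 3,5-difluorophenyl member's.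

How often such an estimate holds was counted on some computed cases of the class; for further cases it may hold less often.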